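Which groups sit on or next to the reacting atoms? The reaction as drawn is `CO[C:7](=[O:1])[CH-:3][N+:5]#[C:4]c1cc(F)cc(F)c1>>CO[c:7]1[o:1][c:4](-c2cc(F)cc(F)c2)[n:5][cH:3]1`. The step drawn here, read from left to right, is a ring closure of a C-acyl nitrile ylide to an oxazole.

What does each atom of the reactant carry? C7 is the carbonyl carbon of a methyl ester: it holds the doubly bonded O1 and a methoxy group. C3, joined to C7 and N5, bears one hydrogen and a formal negative charge. N5 has a formal positive charge and is triply bonded to C4. C4 bears a phenyl ring with a fluorine on each of its two meta positions.

Which atoms have to meet? Five atoms form an open chain in the sequence O1, C7, C3, N5, C4. One bond forms: C4-O1, and it joins the two ends of that chain.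

What becomes of the bonds already in the chain? Take the product with its ring written in localised bonds. C7-O1 drops to a single bond. C3-C7 rises to a double bond. C4-N5, drawn triple in the reactant, is a double bond here.

What is new in the product? It holds a new five-membered ring, with O1 and N5 as its two heteroatoms. C3 and N5 are formally neutral, and O1 now links C4 and C7.

B3LYP-D3(BJ)/def2-SVP for energies, geometries and harmonic frequencies alike, an ideal gas at 298.15 K and 1 atm; in this class one molecule passes through the saddle point, and barriers count from the reactant at its lowest located minimum. Zero-point energy, thermal enthalpy and entropy all change on the way up; the first two changes, and minus the temperature times the third, make the electronic barrier a free energy of activation. This step's barrier is 6.2 kcal/mol in electronic energy and 7.0 kcal/mol in free energy: a correction of +0.8 kcal/mol. One molecule keeps its translation and nearly all its rotation: the entropy term alone comes to +1.7 kcal/mol. Four in five corrections among 54 counted steps of this class fall between 0.0 kcal/mol and +1.6 kcal/mol; the median is +0.9 kcal/mol; the step told here lies inside that range. The rule to carry over: electronic barrier plus 0.9 kcal/mol gives the barrier in free energy, within 0.9 kcal/mol for at least four in five counted steps. Here: 7.1 kcal/mol by the sum, 7.0 kcal/mol by the calculation: 0.1 kcal/mol apart, inside the margin.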